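What does this sulfenate become when it rearranges, and what correction does its barrier carry?

Let us begin with what sits on the reacting atoms in `CC[S:7][O:8][CH2:2][C:9]#[C:4]C>>CC[S@:7]([C:4](C)=[C:9]=[CH2:2])=[O:8]`. On the left, sulfur S7 carries an ethyl group and one other neighbour, the oxygen O8. That oxygen links S7 to the methylene carbon C2, which bears two hydrogens and is attached to C9. C9 is one end of a carbon-carbon triple bond and has no substituent of its own. The other end of that triple bond, C4, carries a methyl group. The reacting atoms therefore make an open chain in the reactant, running S7, O8, C2, C9, C4, with the ethyl group on one end and the methyl group on the other.

The step drawn here, read from left to right, is a [2,3]-sigmatropic rearrangement of a propargylic sulfenate to an allenyl sulfoxide.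

Between the two ends of the chain, C4-S7 forms, and this is the one new sigma link between atoms that were apart. C2-O8 breaks, which frees the methylene carbon from oxygen. Three bonds keep their partners and change order. C9-C2 rises to a double bond, O8-S7 rises to a double bond, and C4-C9 drops from a triple to a double bond. At the saddle point, S7, O8, C2, C9 and C4 form a ring of five atoms. New in the product, `[CH2:2]=[C:9]=[C:4](C)[S@:7](=[O:8])CC`, are the sulfoxide at S7, which now bears the ethyl group, O8 and C4, and the allene whose methyl-bearing end is C4 and whose methylene end is C2. Neither the ethyl group nor the methyl group changes a bond of its own.

Counted from the reactant at its lowest located minimum; in this class one molecule passes through the saddle point; all at B3LYP-D3(BJ)/def2-SVP in the gas phase, the geometries and harmonic frequencies too. Added here is the change in zero-point energy, the energy that a molecule's vibrations keep even at absolute zero. A correction of -1.7 kcal/mol leads from 23.2 kcal/mol in electronic energy to 21.5 kcal/mol with zero-point energy. In the 66 reactions counted for this class the median correction is -1.5 kcal/mol, four in five from -1.8 kcal/mol to -1.3 kcal/mol. Taking 1.5 kcal/mol off the electronic barrier of each of these reactions gave the one with zero-point energy to within 0.3 kcal/mol in at least four cases in five: the margin to keep. Here: 23.2 kcal/mol less 1.5 kcal/mol leaves 21.7 kcal/mol, against 21.5 kcal/mol computed: 0.2 kcal/mol apart, inside the margin.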